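The bonds to make and break stand in the drawing, `C[Si:1](C)(C)[N:3](c1cccc(C#N)c1)[CH:5]=[O:4]>>C[Si:1](C)(C)[O:4]/[CH:5]=[N:3]/c1cccc(C#N)c1`: Si1-O4 forms and Si1-N3 breaks, which moves the silyl group off nitrogen and onto the oxygen of the formyl unit next door. The starting material is a formamide whose nitrogen has no hydrogen on it. N3 carries three things: the trimethylsilyl group through Si1, a benzene ring, and the formyl carbon C5. Si1 holds three methyl groups besides N3. The benzene ring has one substituent of its own, a cyano group, meta to N3. C5 has a single hydrogen and a double bond to O4, and it links N3 to O4. Silicon and oxygen start out joined through a chain of two atoms, N3 and C5. No second molecule appears in the drawing. In the product, O4 bears the silyl group, C5-O4 drops to a single bond, and N3-C5 rises to a double bond, drawn trans, with O4 and the ring on opposite sides of it. N3 now carries just C5 and the ring.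

This reaction's class has a card (a summary in numbers, counted over reactions of one class), which rests on 31 reactions of our own computing; each is, as drawn, a 1,3-shift of a silyl group from nitrogen to oxygen; without exception they start from a carboxamide with a silyl group on nitrogen; they have 12 to 18 non-hydrogen atoms in all. At ωB97M-V/def2-TZVP//B3LYP-D3(BJ)/def2-SVP in the gas phase, all energies are electronic; a barrier counts from the minimum at the reactant end of the path. From 12.9 kcal/mol to 20.1 kcal/mol run the middle eight tenths of the card's barriers; the median of all is 18.5 kcal/mol. Estimating each member by the median of all the others gives a mean absolute error of 2.6 kcal/mol, and 55% of the members come out within two kcal/mol. For this reaction the estimate, the median of the other members, is 18.3 kcal/mol. The calculation on this reaction itself puts the barrier at 18.5 kcal/mol. This barrier lies inside the span in which eight of ten of the card's barriers lie. The estimate missed by 0.2 kcal/mol, too low; that is smaller than the card's mean error of 2.6 kcal/mol. At the saddle point, in eight of ten of the card's reactions Si1-O4 measures between 1.99 Å and 2.06 Å; the card's estimate is 2.04 Å, the calculated length 2.05 Å; in eight of ten of the card's reactions Si1-N3 measures between 2.02 Å and 2.11 Å; the card's estimate is 2.08 Å, the calculated length 2.10 Å.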